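`C=C([C@H]1C[C@H]([C@@](CC1)([CH:2]=[CH2:5])C)C(=C)C)COC(=O)c1ccc(cc1)OC.c1(F)ccc(cc1)[C:3]#[N+:4][O-:1]`

The forecaster thought first of the terminal carbon C5 of the vinyl group in this reaction: `C=C([C@H]1C[C@H]([C@@](CC1)([CH:2]=[CH2:5])C)C(=C)C)COC(=O)c1ccc(cc1)OC.c1(F)ccc(cc1)[C:3]#[N+:4][O-:1]>>c1cc(ccc1[C:3]1=[N:4][O:1][C@@H:2]([CH2:5]1)[C@@]1(C)[C@H](C(C)=C)C[C@H](C(COC(=O)c2ccc(cc2)OC)=C)CC1)F`.

Read left to right, the step is a cycloaddition of a nitrile oxide to a terminal alkene.

What do the structures show? C5 and C2 are the two carbons of the vinyl group, and C2 is bonded to a ring carbon that also bears a methyl group. The ring carbon beside that one bears an isopropenyl group, and a third ring carbon bears the side chain with the ester group. In the fluorophenyl nitrile oxide, C3 carries the aryl ring and N4 stands between C3 and O1. N4 bears a formal positive charge and O1 a formal negative charge. As drawn, C5-C2 is a double bond in the substrate and a single bond in the product. C3-N4 is a triple bond in the nitrile oxide and a double bond in the product. C5-C3 forms and C2-O1 forms. The product holds a new five-membered ring.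

Which new bond should be the shorter at the saddle point? The forecaster reasoned that C5 would be open to approach and would hold the largest share of the alkene's frontier orbital density. It expected C5 to bond to C3 ahead of the other new bond. The forecaster judged C2 to be neopentyl-like, with a quaternary neighbour. It reasoned that this neighbour would slow the approach of O1 and leave C2-O1 long at the transition state. It also expected both lengths to be slightly long next to those of a simple terminal alkene.

How high should the barrier be? The forecaster judged that the fluorine on the aryl ring would have almost no effect. It expected slight electronic activation from the alkyl substituent, and it expected some penalty from the quaternary centre. The forecaster reasoned that dispersion contact between the aryl ring and the large substrate would offset part of that penalty.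

Now the energies. The zero is the separate molecules, in gas-phase electronic energy. Energies and structures come from the neural network potential OrbMol v2. The potential was built to copy ωB97M-V with def2-TZVPD. A small network taught on like steps at the potential's target DFT level corrected both geometries and energies. The calculation gives a barrier that comes to 8.8 kcal/mol. The blind guess of 11.0 kcal/mol for the barrier lay 2.2 kcal/mol too high. Next comes a reaction energy of -56.2 kcal/mol between the separate, relaxed molecules of the two sides. The barrier is that of a single starting conformer.

How far have the bonds changed at the saddle point? GFN2-xTB gave the Wiberg bond orders and the charges. The two new bonds show a bond order of 0.25 for C5-C3 at the saddle and a bond order of 0.16 for C2-O1. The drawn double bond of the vinyl group shows a bond order of 1.71 for C5-C2. The fluorophenyl nitrile oxide shows a bond order of 2.06 for C3-N4 and a bond order of 1.38 for N4-O1. The substrate has given up electron density at the saddle point, and the fluorophenyl nitrile oxide has taken up electron density at the saddle point.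

What lengths do the new bonds reach? The finished ring has C5-C3 of length 1.50 Å at the product end and C2-O1 at 1.45 Å in the path's last minimum.

And at the saddle point? The optimised structure shows C5-C3 measuring 2.19 Å at the transition state. The guess of 2.21 Å for C5-C3 ended up 0.02 Å too long. The carbon-oxygen contact appears as C2-O1 at 2.35 Å at the saddle. The guess of 2.50 Å for C2-O1 lay 0.15 Å too long.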